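The reactant is `COC(OC)[C@@H:7]([C:3](C)=[O:6])[SiH:4](C)C`. C7 carries one hydrogen and three groups: a carbon with two methoxy groups, the acetyl group through C3, and the dimethylsilyl group through Si4. C3 bears a methyl group and the carbonyl oxygen O6; Si4 bears two methyl groups and a hydrogen. Along the chain, Si4 is bonded to C7, C7 to C3 and C3 to O6: silicon and oxygen stand at the two ends of a run of four atoms.

Drawn as a reaction, the step is `COC(OC)[C@@H:7]([C:3](C)=[O:6])[SiH:4](C)C>>COC(OC)/[CH:7]=[C:3](\C)[O:6][SiH:4](C)C`. Si4-O6 forms and Si4-C7 breaks. C7-C3 rises to a double bond and C3-O6 drops to a single bond. Silicon has moved from carbon to oxygen, and C7 keeps its hydrogen and its carbon with two methoxy groups.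

The double bond between C7 and C3 can be drawn in two ways, and this is the fork. The E-alkene path ends at `COC(/C=C(\C)O[SiH](C)C)OC`, the Z-alkene path at `COC(/C=C(/C)O[SiH](C)C)OC`. Both paths start from one reactant and change the same bonds; they differ by name and by the arrangement at that double bond. How high is the barrier on each path? Does one path have the lower barrier, and by how much? What sets the two transition states apart?

Where does each transition state stand between reactant and product? Charges are IAO charges and bond orders are Wiberg bond orders in the IAO basis, at B3LYP-D3(BJ)/def2-SVP. The transition state is central in both paths.

How high are these saddle points? Energies are given in electronic energy at ωB97M-V/def2-TZVP//B3LYP-D3(BJ)/def2-SVP in the gas phase, unless something else is named, and a barrier is counted from the reactant at its lowest located minimum. In the calculation, from the Z-alkene path to the E-alkene path the barrier in electronic energy above the reactant at its lowest located minimum at ωB97M-V/def2-TZVP//B3LYP-D3(BJ)/def2-SVP in the gas phase goes down by 1.3 kcal/mol, from 31.6 kcal/mol to 30.3 kcal/mol. The E-alkene path is favoured over the Z-alkene path, of the paths computed.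

Now the transition states themselves. Which silicon bond has come further on the Z-alkene path? Si4-C7 and Si4-O6 are about equally far along at the Z-alkene transition state. Turning to the two silicon bonds and to the atoms Si4 and O6, the two paths are about the same in the share of its change in bond order that Si4-O6 has made, the share of its change in bond order that Si4-C7 has made, the charge on Si4 and the charge on O6, all at the transition state.

One atom remains to compare: C7, the carbon that gives up silicon. The calculation has a charge of -0.41 e on C7 at the E-alkene transition state and a charge of -0.43 e on C7 at the Z-alkene transition state.

The two products are different alkenes, and the next question concerns the energy of the whole step. How do the two reaction energies compare? The reaction energy in electronic energy between the separate, relaxed molecules of the two sides at ωB97M-V/def2-TZVP//B3LYP-D3(BJ)/def2-SVP in the gas phase on the E-alkene path, -6.0 kcal/mol, is higher than that on the Z-alkene path, -7.9 kcal/mol.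

One further question remains: how do the two barriers stand when the energies come from the geometry optimisation itself? The barrier in electronic energy above the reactant at its lowest located minimum at B3LYP-D3(BJ)/def2-SVP in the gas phase on the Z-alkene path, 34.7 kcal/mol, is higher than that on the E-alkene path, 33.3 kcal/mol.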